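`C/[N:1]=[C:6](\C)[O:9][C:3](=O)C1CC1>>C[N:1]([C:6](C)=[O:9])[C:3](=O)C1CC1`

`COc1ccc([C:3](=O)[O:9]/[C:6](C)=[N:1]/C)cc1>>COc1ccc([C:3](=O)[N:1](C)[C:6](C)=[O:9])cc1`

Read from left to right, both reactions drawn here are of one class: each is a Mumm rearrangement.

Same in both: the core around N1, C6 and O9. C6 carries a methyl group, a double bond to N1 and a single bond to O9, and N1 carries a methyl group of its own. O9 links C6 to C3, an acyl carbon with its own carbonyl oxygen. Each reactant is an imidate with an acyl group on its oxygen.

The bond changes are shared as well. N1-C3 forms and O9-C3 breaks, which takes the acyl carbon from oxygen to nitrogen. C6-O9 rises to a double bond and C6-N1 drops to a single bond, leaving C6 as the carbon of an acetyl group with O9 as its carbonyl oxygen.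

The one group that changes is the one on C3. In the cyclopropyl member it is a three-membered carbon ring. In the 4-methoxyphenyl member it is a six-membered benzene ring with a methoxy group at the position opposite its point of attachment. Each group is bonded directly to C3, the atom at which the new bond forms and the old one breaks.

Both products are imides, with N1 bearing its methyl group, the acetyl carbon C6 and the acyl carbon C3. The cyclopropyl member's product has the three-membered ring on C3, and the 4-methoxyphenyl member's product has the substituted benzene ring there.

The zero of both barriers is the reactant at its lowest located minimum; the geometries come from B3LYP-D3(BJ)/def2-SVP for both levels; two barriers that lie 1.0 kcal/mol or less apart count as too close to call; all barriers here are electronic energies in the gas phase.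

At B3LYP-D3(BJ)/def2-SVP one finds a barrier of 19.5 kcal/mol for the cyclopropyl member and of 21.9 kcal/mol for the 4-methoxyphenyl member; between the two lies a gap of 2.4 kcal/mol, the cyclopropyl member being the lower.

For the cyclopropyl member the barrier at ωB97M-V/def2-TZVP is 20.8 kcal/mol, for the 4-methoxyphenyl member it is 23.0 kcal/mol: the cyclopropyl member has the lower barrier, by 2.2 kcal/mol.

From B3LYP-D3(BJ)/def2-SVP to ωB97M-V/def2-TZVP the cyclopropyl member's barrier moves by +1.3 kcal/mol and the 4-methoxyphenyl member's by +1.1 kcal/mol; the gap, the 4-methoxyphenyl member's barrier less the cyclopropyl member's, goes from +2.4 kcal/mol to +2.2 kcal/mol: a move of 0.2 kcal/mol.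

Taking the counted pairs of the class together, 136 pairs of 109 reactions, the median size of a barrier's move is 1.9 kcal/mol, that of a gap's move 0.5 kcal/mol; 0.9 kcal/mol or less is the move of eight gaps in ten; among the 70 pairs with a called gap at B3LYP-D3(BJ)/def2-SVP the order is the same at ωB97M-V/def2-TZVP for 63, the other way round for none and too close to call for 7; this pair is one of those counted.

If a further pair of this class is in question, carry the gap over from B3LYP-D3(BJ)/def2-SVP to ωB97M-V/def2-TZVP unchanged and allow 0.9 kcal/mol, which covers eight cases of ten; the barriers themselves move at least twice as far: 1.9 kcal/mol in the median against 0.5 kcal/mol; none of these numbers says how accurate either level is.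

The gap of this pair moves by 0.2 kcal/mol, which lies within the 0.9 kcal/mol that covers eight cases of ten; the pair's order holds: the cyclopropyl member has the lower barrier at B3LYP-D3(BJ)/def2-SVP and at ωB97M-V/def2-TZVP.

How often such an estimate holds was counted on some computed cases of the class; for further cases it may hold less often.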